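`C[N+:2]([B-:7](F)(F)[CH2:9][C:4](c1ccncc1)=[CH2:8])=[CH2:1]`

C8-C1 has to be made and C9-B7 has to be broken, and this is the step as drawn: `C[N+:2]([B-:7](F)(F)[CH2:9][C:4](c1ccncc1)=[CH2:8])=[CH2:1]>>C[N:2]([B:7](F)F)[CH2:1][CH2:8][C:4](c1ccncc1)=[CH2:9]`. As drawn, from left to right, this step is a transfer of the allyl group from boron to the imine carbon within the adduct of an allylborane with an imine, over a ring of six, giving an aminoborane.

Notes on the reactant, which is a single molecule. N2 carries a methyl group, is double-bonded to C1 and has a single bond to B7; the drawing puts a formal plus charge on N2. C1 is a terminal methylene carbon with two hydrogens and nothing else. B7 is four-coordinate, with two fluorines, N2 and the methylene carbon C9 around it, and it carries the formal minus charge. C9 is bonded to C4. C4 bears a pyridine ring, attached through the ring carbon opposite the ring nitrogen, and is double-bonded to C8, another terminal methylene carbon.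

Besides the two drawn changes, C4-C9 rises to a double bond, C8-C4 drops to a single bond and N2-C1 drops to a single bond. At the saddle point the reacting atoms C1, N2, B7, C9, C4 and C8 form a ring of six, and its shape is a boat.

New in the product: a two-carbon link, C1 and C8, both methylene groups now, runs from N2 to C4, and C9 is the terminal methylene carbon of the double bond at C4. N2 has lost its formal charge and bears the methyl group, C1 and B7. B7 is uncharged and three-coordinate, with its two fluorines and N2.

The class here is one where one molecule passes through the saddle point; the barriers stand above the reactant at its lowest located minimum, and B3LYP-D3(BJ)/def2-SVP supplied energies, geometries and harmonic frequencies, for an ideal gas at 298.15 K and 1 atm. Zero-point energy, thermal enthalpy and entropy all change on the way up; the first two changes, and minus the temperature times the third, make the electronic barrier a free energy of activation. This step's barrier: 13.1 kcal/mol in electronic energy, 14.3 kcal/mol in free energy; the correction is +1.2 kcal/mol. By itself the entropy term is +1.8 kcal/mol: on one molecule's way to the saddle point, translation and nearly all rotation stay as they were. 192 steps of the class are counted: their median correction is +1.6 kcal/mol, and four of five run from +1.0 kcal/mol to +2.4 kcal/mol; this step's correction lies inside that range. Once 1.6 kcal/mol was added, the electronic barrier came within the margin, 0.8 kcal/mol, of the barrier in free energy in at least four of five counted steps; estimate a further step likewise. Here: 13.1 kcal/mol plus 1.6 kcal/mol makes 14.7 kcal/mol, against 14.3 kcal/mol computed: 0.4 kcal/mol apart, inside the margin.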